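`[CH2:4]=[N+:5]=[N-:9].CCOC(=O)C[C:2]#[CH:1]>>CCOC(=O)C[C:2]1=[CH:1][CH2:4][N:5]=[N:9]1`

`[CH2:4]=[N+:5]=[N-:9].Clc1ccccc1C[C:2]#[CH:1]>>Clc1ccccc1C[C:2]1=[CH:1][CH2:4][N:5]=[N:9]1`

One class holds both reactions shown: taken from left to right as drawn, either one is a 1,3-dipolar cycloaddition of a diazo compound to an alkyne.

One group separates the two reactions: the ethoxycarbonyl member carries an ethoxycarbonyl group at the spot where the 2-chlorophenyl member carries a 2-chlorophenyl group. On the left-hand side of each reaction stand two molecules: diazomethane, with its carbon C4, central nitrogen N5 and end nitrogen N9, and a terminal alkyne, whose triple bond joins C1, the carbon with the hydrogen, to C2, the carbon with the side chain. On the right-hand side stands one molecule, with a five-membered ring made of C1, C2, C4, N5 and N9. Two bonds are new there: C4-C1 and N9-C2. No link between two atoms is gone outright, but C4-N5 drops to a single bond and C1-C2 drops to a double bond. The plus charge on N5 and the minus charge on N9 are gone from the drawing. The changed group sits further off from the atoms whose bonds change: on both sides it hangs on a methylene carbon, and that methylene carbon is bonded to C2. The ethoxycarbonyl group is attached there through its carbonyl carbon, the 2-chlorophenyl group through the ring carbon next to the one bearing chlorine.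

Right-hand side less left-hand side, taken between the separate, relaxed molecules of the two sides: that is either member's reaction energy; two reaction energies within 1.0 kcal/mol of each other are too close to call; otherwise the more negative one is named as the lower; at neither level is a structure relaxed again: reactants and products stand as optimised at B3LYP-D3(BJ)/def2-SVP; gas phase and electronic energy are common to the four reaction energies.

At B3LYP/def2-SVP the ethoxycarbonyl member shows a reaction energy of -52.9 kcal/mol, the 2-chlorophenyl member one of -50.7 kcal/mol; the two differ by 2.2 kcal/mol, with the ethoxycarbonyl member the lower.

Taken at B3LYP-D3(BJ)/def2-SVP, the reaction energy is -57.8 kcal/mol in the ethoxycarbonyl member's case and -56.4 kcal/mol in the 2-chlorophenyl member's: the ethoxycarbonyl member is lower in reaction energy by 1.4 kcal/mol.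

The 2-chlorophenyl member's reaction energy less the ethoxycarbonyl member's equals the energy of an exchange on paper, in which the 2-chlorophenyl member's reaction runs forwards and the ethoxycarbonyl member's backwards.

The ethoxycarbonyl member's reaction energy shifts by -4.9 kcal/mol between B3LYP/def2-SVP and B3LYP-D3(BJ)/def2-SVP; the 2-chlorophenyl member's shifts by -5.7 kcal/mol: the difference goes from +2.2 kcal/mol to +1.4 kcal/mol, a change of 0.8 kcal/mol.

For this class the count runs over 329 pairs, which draw on 315 reactions: the median shift of a reaction energy is 6.8 kcal/mol in size, the median change of a difference 0.7 kcal/mol; eight in ten differences change by 1.7 kcal/mol or less; 241 pairs can be ranked at B3LYP/def2-SVP, and at B3LYP-D3(BJ)/def2-SVP the ranking is unchanged in 218, reversed in 5 and lost, as too close, in 18; this pair is part of that count.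

Given a further pair from this class, estimate the difference at B3LYP-D3(BJ)/def2-SVP by the one at B3LYP/def2-SVP; eight times out of ten the two lie within 1.7 kcal/mol; of the 241 ranked pairs the ranking survives in 218; one reaction energy alone shifts by 6.8 kcal/mol in the median, at least double the 0.7 kcal/mol of a difference; the accuracy of either level is not what these counts test.

Carried over unchanged, this pair's difference would be off by 0.8 kcal/mol, within the 1.7 kcal/mol allowed; the ethoxycarbonyl member stays the lower member, at B3LYP/def2-SVP and at B3LYP-D3(BJ)/def2-SVP.

How often such an estimate holds was counted on some computed cases of the class; for further cases it may hold less often.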